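Let us start with the bonds in this step: `[N-:2]=[N+:7]=[O:6].COC(=O)c1ccc([C:1]#[C:5]C)cc1>>COC(=O)c1ccc(-[c:1]2[o:6][n:7][n:2][c:5]2C)cc1`. Which ones have to be made, and which broken? Two new bonds have to be made, O6-C1 and N2-C5. None has to be broken outright: O6, N7 and N2 stay linked in one chain, and C1 stays joined to C5.

Now look at what each partner brings. In the small molecule, N2 carries the formal negative charge, N7 the formal positive charge, and O6 is the other end of the chain. In the alkyne, C1 carries the benzene ring, with the ester group at the opposite ring position, and C5 carries the methyl group. C1-C5 is drawn triple on the left. On the right, C1 and C5 are neighbours in a ring of five atoms, closed by O6, N7 and N2. The step drawn here, read from left to right, is a 1,3-dipolar cycloaddition of nitrous oxide to an alkyne.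

Where do the structures come from? The saddle point and the minima on both sides were optimised at B3LYP-D3(BJ)/def2-SVP, in the gas phase. At the saddle point the reacting atoms form a ring of five atoms. Every other level you meet today is a single point on those geometries.

How high is the barrier, and how far does that number differ from level to level? Keep one convention in mind: unless something else is named, barriers are counted from the separated molecules and given in electronic energy, in the gas phase, at B3LYP-D3(BJ)/def2-SVP. The calculation gives a barrier that comes to 24.8 kcal/mol above the separated molecules, in electronic energy at B3LYP-D3(BJ)/def2-SVP in the gas phase. For the whole step you get a -43.4 kcal/mol reaction energy between the separate, relaxed molecules of the two sides, in electronic energy at B3LYP-D3(BJ)/def2-SVP in the gas phase.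

What happens when you change the basis set? With B3LYP-D3(BJ)/6-31G(d) you find a barrier that comes to 23.0 kcal/mol above the separated molecules, in electronic energy at B3LYP-D3(BJ)/6-31G(d)//B3LYP-D3(BJ)/def2-SVP in the gas phase. The step itself comes out as a -47.4 kcal/mol reaction energy between the separate, relaxed molecules of the two sides, in electronic energy at B3LYP-D3(BJ)/6-31G(d)//B3LYP-D3(BJ)/def2-SVP in the gas phase. Going from B3LYP-D3(BJ)/def2-SVP to B3LYP-D3(BJ)/6-31G(d)//B3LYP-D3(BJ)/def2-SVP, in electronic energy in the gas phase, lowers the barrier, counted from the separated molecules, by 1.8 kcal/mol.

And with the dispersion term taken away? You now have a barrier that comes to 29.8 kcal/mol above the separated molecules, in electronic energy at B3LYP/def2-SVP//B3LYP-D3(BJ)/def2-SVP in the gas phase. Beside it stands a -37.9 kcal/mol reaction energy between the separate, relaxed molecules of the two sides, in electronic energy at B3LYP/def2-SVP//B3LYP-D3(BJ)/def2-SVP in the gas phase. At B3LYP-D3(BJ)/def2-SVP, in electronic energy, the D3(BJ) dispersion term lowers the barrier, counted from the separated molecules, by 5.0 kcal/mol.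

Now take that dispersion term away on the other basis set. Here you meet a barrier that comes to 28.0 kcal/mol above the separated molecules, in electronic energy at B3LYP/6-31G(d)//B3LYP-D3(BJ)/def2-SVP in the gas phase. The step comes to a -42.0 kcal/mol reaction energy between the separate, relaxed molecules of the two sides, in electronic energy at B3LYP/6-31G(d)//B3LYP-D3(BJ)/def2-SVP in the gas phase. Going from B3LYP-D3(BJ)/def2-SVP to B3LYP/6-31G(d)//B3LYP-D3(BJ)/def2-SVP, in electronic energy in the gas phase, raises the barrier, counted from the separated molecules, by 3.2 kcal/mol.

What remains? Two further levels, each with its own functional and basis set. Take M06-2X/def2-TZVP next, where you find a barrier that comes to 33.6 kcal/mol above the separated molecules, in electronic energy at M06-2X/def2-TZVP//B3LYP-D3(BJ)/def2-SVP in the gas phase. For the step it has a -40.7 kcal/mol reaction energy between the separate, relaxed molecules of the two sides, in electronic energy at M06-2X/def2-TZVP//B3LYP-D3(BJ)/def2-SVP in the gas phase. Going from B3LYP-D3(BJ)/def2-SVP to M06-2X/def2-TZVP//B3LYP-D3(BJ)/def2-SVP, in electronic energy in the gas phase, raises the barrier, counted from the separated molecules, by 8.8 kcal/mol.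

And the last one, ωB97X-D/def2-TZVP? Its computed answer is a barrier that comes to 33.2 kcal/mol above the separated molecules, in electronic energy at ωB97X-D/def2-TZVP//B3LYP-D3(BJ)/def2-SVP in the gas phase. For the step, you get a -41.3 kcal/mol reaction energy between the separate, relaxed molecules of the two sides, in electronic energy at ωB97X-D/def2-TZVP//B3LYP-D3(BJ)/def2-SVP in the gas phase. Going from B3LYP-D3(BJ)/def2-SVP to ωB97X-D/def2-TZVP//B3LYP-D3(BJ)/def2-SVP, in electronic energy in the gas phase, raises the barrier, counted from the separated molecules, by 8.4 kcal/mol.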